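In `C[B:1](C)[C@H:5]1[CH:3]=[CH:2][CH:9]=[C:6]1Br>>C[B:1](C)[C@@:6]1(Br)[CH:5]=[CH:3][CH:2]=[CH:9]1` the bonds that have to be made and broken are these: B1-C6 forms and B1-C5 breaks. The step drawn here, read from left to right, is a [1,5]-sigmatropic shift of a boryl group around a cyclopentadiene ring.

What does the reactant hold at the reacting atoms? Its ring has five carbons, C5, C3, C2, C9 and C6, in that order around the ring. C5 is the one saturated ring atom. It bears a hydrogen and the boron B1, and with its two ring neighbours, C3 and C6, it carries four different substituents, drawn as a stereocentre. B1 bears two methyl groups and has three bonds in all. The ring's double bonds are C2-C3 and C6-C9. C6 bears a bromine atom and no hydrogen, while C3, C2 and C9 bear one hydrogen each.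

Where does the boron end up? It ends up on C6, the ring neighbour of C5, the carbon that already bears the bromine. No bond to bromine, to hydrogen or to a methyl group changes, and the ring keeps its five carbons.

What happens to the double bonds of the ring? C5-C3 rises to a double bond. C9-C2 rises to a double bond. C6-C9 drops to a single bond. C2-C3 drops to a single bond. The ring bond joining the old and the new seat of the boron stays single on both sides.

What is new in the product? In `C[B:1](C)[C:6]1(Br)[CH:5]=[CH:3][CH:2]=[CH:9]1` C6 is the saturated ring atom and bears bromine and boron on the same carbon, and C5 bears its hydrogen alone beyond the ring.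

Both barriers are electronic energies in the gas phase, counted from the reactant at its lowest located minimum, on geometries from B3LYP-D3(BJ)/def2-SVP.

This step's barrier reads 8.4 kcal/mol at M06-2X/def2-TZVP and 9.0 kcal/mol at ωB97M-V/def2-TZVP, a move by +0.6 kcal/mol. Among the 46 steps of its class computed alike the median move is +0.6 kcal/mol; between 0.0 kcal/mol and +0.9 kcal/mol lie eight of ten: this step lies inside that span. What to allow for on a next step of this class computed alike: 0.6 kcal/mol around the barrier at M06-2X/def2-TZVP with the class's median added, as in eight of ten or more of these steps. For this step too the sum came within the allowance: 9.0 kcal/mol, 0.0 kcal/mol from its barrier at ωB97M-V/def2-TZVP; with nothing added the two barriers lie 0.6 kcal/mol apart; this step is one of the 46 steps counted.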